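`c1(ccc(O)cc1)Cc1coc2c(c1=O)c(O[CH2:7][CH:3]1[CH2:4][CH2:5][CH2:1][CH2:2][CH2:6]1)ccc2`

Beside the saturated ring sit a methylene carbon, C7, and an ether oxygen, which tie it to a fused aromatic ketone that carries a hydroxybenzyl arm: `c1(ccc(O)cc1)Cc1coc2c(c1=O)c(O[CH2:7][CH:3]1[CH2:4][CH2:5][CH2:1][CH2:2][CH2:6]1)ccc2`. The ether oxygen stands on the benzene ring of that core, at the carbon next to the ring fusion on the carbonyl side, which places it beside the ketone oxygen. The moving part is the ring C3-C4-C5-C1-C2-C6. C3 is bonded to C4, C6 and C7, and it is the only ring atom with a substituent; the others are plain methylene carbons, with C1 opposite C3. The motion is a cyclohexane ring passing out of its chair. The fused core, the ether link and the hydroxybenzyl arm all lie outside the ring, and they reach it through C7 alone. Both geometries and energies were computed with the neural network potential OrbMol v2. The drawing gives connectivity and leaves the rest open. Where does C7 stand on C3 at the start? Which form does the ring reach at the end of the step, and how does its puckering change along the way? What does the passage cost in energy, in each direction? The chair is the one in which C7 on C3 is axial. A chair with an axial group need not be the lower of the ring's two chairs. The two minima are a chair and a boat-like form. All ring bonds stay intact along the path, and the ring atoms move only by torsion about them. The ring's puckering amplitude is 0.56 Å in the chair, 0.57 Å at the transition state and 0.75 Å in the boat-like form. The potential aims to copy ωB97M-V with def2-TZVPD. The ether link, the fused core and the hydroxybenzyl arm are carried along in every structure on the path. The scale is gas-phase electronic energy, from the starting form. The ring reaches the saddle point over a barrier of 10.0 kcal/mol. The path was followed from one initial conformer. The step ends 5.1 kcal/mol above its start, and the boat-like form faces a return barrier of 4.9 kcal/mol. Other ways out of this chair, and the other chair, were not computed.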